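`FC(F)[C:2]#[N+:1][N-:6]c1ccccc1.c1csc([CH:3]=[O:7])c1`

Let us start with the ring of reacting atoms at the saddle point: five atoms, C2, N1, N6, C3 and O7. That is the ring in which the bonds change. Here is the step as drawn, on the board: `FC(F)[C:2]#[N+:1][N-:6]c1ccccc1.c1csc([CH:3]=[O:7])c1>>FC(F)[C:2]1=[N:1][N:6](c2ccccc2)[C@H:3](c2cccs2)[O:7]1`

As drawn, from left to right, this step is a 1,3-dipolar cycloaddition of a nitrile imine to a carbonyl group.

Let us read the left side. C2 carries the difluoromethyl group and is triple-bonded to N1, which has the formal plus charge. N6 has the formal minus charge and carries the phenyl ring. In the other molecule, C3 carries the thiophene ring and is double-bonded to O7. Reading across to the right side, two bonds form: C2-O7 and N6-C3. O7-C3 drops to a single bond, and C2-N1 is drawn double in the product.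

We optimise the saddle point and the minima on both sides at B3LYP-D3(BJ)/def2-SVP in gas phase. The other two levels, B3LYP-D3(BJ)/def2-TZVP and M06-2X/def2-TZVP, are single points on those geometries. So we have some open questions. How high is the barrier at the geometry's own level? What number do the other levels give for this saddle point? And how far does each differ from the geometry's own?

Energies are given in electronic energy at B3LYP-D3(BJ)/def2-SVP in the gas phase and a barrier is counted from the separated molecules, unless something else is named. For the first question, the calculation has a 0.6 kcal/mol barrier at B3LYP-D3(BJ)/def2-SVP in the gas phase, in electronic energy, above the separated molecules. The two molecules also meet in a complex, and from there we find a 14.5 kcal/mol barrier at B3LYP-D3(BJ)/def2-SVP in the gas phase, in electronic energy, above the complex of the two partners. Counted from the complex of the two partners the barrier in electronic energy at B3LYP-D3(BJ)/def2-SVP in the gas phase is 13.9 kcal/mol higher than counted from the separated molecules. One caution: in a basis of this size each partner borrows the other's basis functions once the two are close, which lowers the complex and the transition state by a few kcal/mol against the separated molecules (basis-set superposition).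

Now the other two levels, one change at a time. Changing the basis set, we have a 4.8 kcal/mol barrier at B3LYP-D3(BJ)/def2-TZVP//B3LYP-D3(BJ)/def2-SVP in the gas phase, in electronic energy, above the separated molecules. Keeping that basis set and taking another functional, we have a 7.3 kcal/mol barrier at M06-2X/def2-TZVP//B3LYP-D3(BJ)/def2-SVP in the gas phase, in electronic energy, above the separated molecules.

Now the reaction energies, in the same order of levels. The step from left to right carries a -47.5 kcal/mol reaction energy at B3LYP-D3(BJ)/def2-SVP in the gas phase, in electronic energy, between the separate, relaxed molecules of the two sides. With the other basis set we have a -41.3 kcal/mol reaction energy at B3LYP-D3(BJ)/def2-TZVP//B3LYP-D3(BJ)/def2-SVP in the gas phase, in electronic energy, between the separate, relaxed molecules of the two sides. With the other functional we have a -51.6 kcal/mol reaction energy at M06-2X/def2-TZVP//B3LYP-D3(BJ)/def2-SVP in the gas phase, in electronic energy, between the separate, relaxed molecules of the two sides.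

That leaves the third question, the shifts in the barrier against the geometry's own level. Taking the basis set again, in electronic energy in the gas phase, the change from B3LYP-D3(BJ)/def2-SVP to B3LYP-D3(BJ)/def2-TZVP//B3LYP-D3(BJ)/def2-SVP raises the barrier, counted from the separated molecules, by 4.2 kcal/mol. Taking the other functional as well, in electronic energy in the gas phase, the change from B3LYP-D3(BJ)/def2-SVP to M06-2X/def2-TZVP//B3LYP-D3(BJ)/def2-SVP raises the barrier, counted from the separated molecules, by 6.7 kcal/mol.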